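The forecaster reasoned from the drawn structures and the given list of changing bonds alone; it reasoned with no number of the calculation in hand. The reaction before it was `c1cc2c(C=CC(O2)(C)C)c(OC)c1[C@@H:6]([O:1][C:4](C)=[O:7])[CH2:5]c1nc(c(cc1)OC)OC>>COc1nc(/[CH:5]=[CH:6]/c2ccc3OC(C)(C=Cc3c2OC)C)ccc1OC.C[C:4](=[O:1])[OH:7]`. As drawn, the step is a loss of acetic acid from an acetate.

On the left, O1 is bonded to C6 and to the carbonyl carbon C4, and C4 carries O7 as its carbonyl oxygen. C6 bears the fused ring system with its methoxy group and ring oxygen. Its neighbour C5 bears the pyridine ring and H5. Between the two sides O7-H5 forms, while C6-O1 and C5-H5 break. C5-C6 becomes double, O1-C4 becomes a double bond, and C4-O7 becomes single.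

The forecaster pictured a strongly polarised transition state with positive charge on C6. It reasoned that the aryl group on C6 should stabilise that charge well by donation from its para ring oxygen. The forecaster judged H5 to be more acidic than an ordinary benzylic hydrogen because of the pyridine ring next to C5. The forecaster concluded that both features should bring the barrier down. For the transition state it expected a well-stretched C6-O1 bond, clearly longer than in unactivated esters. It expected the proton to be roughly in flight and somewhat nearer C5 than a fully transferred proton would be.

Energies and structures come from OrbMol v2 (a neural network potential). The potential imitates ωB97M-V/def2-TZVPD. Every electronic energy holds a correction from a small network taught on related steps at the potential's target DFT level. Energies are gas-phase free energy (298 K and 1 atm, low modes after Grimme), measured from the path's first minimum. For the whole step the calculation returns a reaction energy that comes to -0.4 kcal/mol, between the two end minima, with the products together as one complex. The step itself carries an activation barrier of 35.4 kcal/mol. The blind guess of 36.0 kcal/mol for the barrier was 0.6 kcal/mol too high. The barrier is that of one starting conformer.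

The geometry comes next. Wiberg bond orders come from GFN2-xTB. On the side of C5, the reactant has a C5-H5 distance of 1.09 Å at the path's reactant end. Against this stands C5-H5 measuring 1.22 Å at the saddle, with C5-H5 with a bond order of 0.56. In the acetate unit there are C4-O7 with a bond order of 1.44 and O1-C4 with a bond order of 1.49. Between the two carbons lies C5-C6 with a bond order of 1.27.

At O1, the reactant has C6-O1 of length 1.46 Å in the path's first minimum. Next come C6-O1 with a bond order of 0.17 at the saddle and C6-O1 measuring 2.27 Å at the saddle point. The guess of 2.30 Å for C6-O1 proved 0.03 Å too long.

For the new bond to the proton, the product has O7-H5 at 0.98 Å at the path's end. Opposite this stand O7-H5 with a bond order of 0.24 at the saddle point and O7-H5 measuring 1.48 Å in the transition structure. The forecast of 1.35 Å for O7-H5 ended up 0.13 Å too short. The thermal terms stem from the potential without the correction.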